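`COC(OC)[C:2](=[C:10]=[O:5])[C:8](C)=[O:6].C[C:4]#[CH:1]`

C2 carries the dimethoxymethyl group and sits between the ketene carbon C10, which holds O5, and the acetyl carbon C8, which holds O6 and a methyl group. In the alkyne, C4 bears a methyl group and C1 a hydrogen. The reaction as drawn is `COC(OC)[C:2](=[C:10]=[O:5])[C:8](C)=[O:6].C[C:4]#[CH:1]>>COC(OC)[c:2]1[c:10](=[O:5])[c:4](C)[cH:1][o:6][c:8]1C`. The step drawn here, read from left to right, is a [4+2] cycloaddition of an alpha-oxoketene with an alkyne to a 4H-pyran-4-one. Two bonds form, O6-C1 and C10-C4. The product holds a six-membered ring with one ring oxygen. The chain O6, C8, C2, C10 supplies four ring atoms, and the alkyne carbons C4 and C1 supply two.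

From these structures the forecaster reasoned that C10 would be the most electrophilic site and that the alkyne would be the nucleophilic partner. It expected C10-C4 to change before O6-C1, because to the forecaster the acetyl oxygen was a weak nucleophile and C1 a weakly electrophilic terminal carbon. The transition state should sit midway between the complex and the product, with C10-C4 formed substantially and O6-C1 still long. The forecaster assumed a pericyclic ring closure through one saddle point and expected a path in one stage with no intermediate. The forecaster reasoned that a triple bond would be harder to reorganize than a double bond and that the barrier would reflect this.

Barriers are counted from the complex of the two partners; unless something else is named they are given in electronic energy, in the gas phase, at B3LYP-D3(BJ)/def2-SVP. Bond orders are Wiberg bond orders in the IAO basis. The atoms to watch are O6 and C1 on one side, C10 and C4 on the other. 1% into the stretch of the path in which the bonds change, the electronic energy at B3LYP-D3(BJ)/def2-SVP in the gas phase stands at 13.6 kcal/mol above the complex of the two partners; O6-C1 is 2.44 Å long (bond order 0.04), C10-C4 is 2.51 Å long (0.08).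

Where does the transition state lie? The transition state comes at 33% of the stretch of the path in which the bonds change. The blind forecast that the transition state would be central does not hold: judged by how far the bond changes have come, the transition state is early. The climb comes out as a barrier of 21.0 kcal/mol in electronic energy above the complex of the two partners at B3LYP-D3(BJ)/def2-SVP in the gas phase. Beside it stands a barrier of 27.3 kcal/mol in electronic energy above the complex of the two partners at ωB97M-V/def2-TZVP//B3LYP-D3(BJ)/def2-SVP in the gas phase. The blind forecast of 24.0 kcal/mol for the barrier in electronic energy above the complex of the two partners at B3LYP-D3(BJ)/def2-SVP in the gas phase lies 3.0 kcal/mol over the calculated value.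

Do C10-C4 and O6-C1 change together or one after the other? The blind forecast that C10-C4 would change before O6-C1 along the path has the numbers leaning in its favor: they put C10-C4 ahead, though not by enough on every measure for a firm call. C10-C4 is half changed at 45% of the stretch of the path in which the bonds change; O6-C1 is half changed at 58% of that stretch. Turning to the shape of the path: the blind forecast that the path would run in one stage holds: the path runs in one stage.

The bonds to look at now are O6-C1 and C10-C4. 74% into the stretch of the path in which the bonds change, the electronic energy at B3LYP-D3(BJ)/def2-SVP in the gas phase stands at 9.7 kcal/mol below the complex of the two partners; O6-C1 is 1.78 Å long (bond order 0.77), C10-C4 is 1.59 Å long (0.90). At 74% of that stretch the path is not yet at its end: the energy there lies 51.2 kcal/mol above the minimum at the product end of the path. The whole step has a -60.9 kcal/mol reaction energy in electronic energy between the minima at the two ends of the path at B3LYP-D3(BJ)/def2-SVP in the gas phase.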